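Here is a step I keep puzzling over, `C/[C:9](=[CH:2]\N)[CH2:6][CH:3]=O>>C[C:9]1([CH:3]=O)[CH:2](N)[CH2:6]1`: what happens in it, and how far does its barrier shift between two kinds of calculation?

Two bonds have to be made in this step, C6-C2 and C9-C3, and one has to be broken, C6-C3; C9-C2 drops to a single bond. Its class: steps of two public data sets, computed anew, in which bonds between the same elements form, break and change their order in the same pattern.

Now let us go through the reactant slowly. It is an open chain of four carbons with a methyl branch, and it has no ring. At one end stands the aldehyde carbon C3, which carries the carbonyl oxygen and one hydrogen. C3 is bonded to the methylene carbon C6, and C6 is bonded to C9. C9 carries the methyl group and has no hydrogen. It also forms one end of the carbon-carbon double bond. C2 is the other end of that double bond, and it carries one hydrogen and the amino group. The molecule is therefore an enamine at one end and an aldehyde at the other.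

All four reacting atoms are carbons. The carbonyl group stays a carbonyl group, the amino group stays on C2, and the methyl group stays on C9. Now count the hydrogens: C6 keeps two, while C2 and C3 keep one each, so no hydrogen changes its place. Both sides hold the same atoms, and the step is an isomerisation of a single molecule.

At the saddle point, C2, C6, C3 and C9 form a ring of four atoms.

What is new in the product, `C[C:9]1([CH:3]=O)[CH2:6][CH:2]1N`, is a three-membered carbon ring made of C9, C2 and C6. C9 now bears the methyl group and a formyl group, whose carbon is C3.

On geometries from B3LYP-D3(BJ)/def2-SVP throughout: electronic energies in the gas phase, with barriers from the minimum at the reactant end of the path. From B3LYP/def2-SVP to B3LYP-D3(BJ)/def2-SVP this step's barrier goes from 61.5 kcal/mol to 61.1 kcal/mol: by -0.4 kcal/mol. The class's own record, 256 steps computed alike: a median move of -0.5 kcal/mol, eight of ten from -1.8 kcal/mol to +0.2 kcal/mol: this step lies inside that span. A small median move, -0.5 kcal/mol: what counts on a next step of this class computed alike is the allowance, 1.3 kcal/mol around the barrier at B3LYP/def2-SVP with the median added: it held in eight of ten or more of these steps. For this step too the sum came within the allowance: 61.0 kcal/mol, 0.1 kcal/mol from its barrier at B3LYP-D3(BJ)/def2-SVP; taken as it is, the barrier at B3LYP/def2-SVP misses that at B3LYP-D3(BJ)/def2-SVP by 0.4 kcal/mol; this step is itself among the 256 steps counted.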